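`C#C[CH2:6][C:5]#[N:7]`

Two groups sit on the methylene carbon C6 in `C#C[CH2:6][C:5]#[N:7]>>C#C[CH2:6][N+:7]#[C-:5]`: an ethynyl group and a cyano group. The class of this step gathers steps that start from one molecule, drawn from two public data sets and recomputed alike, in each of which, as here, a carbon-nitrogen bond forms and a carbon-carbon bond breaks. The class takes in which changing bonds share an atom and leaves out all else in a structure; in size the members go up to 10 non-hydrogen atoms. The reactant is an open chain of four carbons and one nitrogen, with no ring and no formal charge anywhere. Along the chain come the terminal alkyne, then C6 with its two hydrogens, then C5, then N7 at the end. C5 and N7 are the carbon and the nitrogen of the cyano group, joined by a triple bond, and C5 is the atom that links this group to C6. N7 has C5 as its one neighbour and carries no hydrogen. Both sides of the arrow hold one molecule with the same atoms, so the step is an isomerisation. Exactly two bonds change: C6-C5 breaks and C6-N7 forms. The product is an isocyanide, and what is new in it is the C6-N7 bond. C6 now bears N7 in place of C5, N7 bears a formal positive charge between C6 and C5, and C5 bears a formal negative charge at the end of the chain. Both barriers are electronic energies in the gas phase, counted from the minimum at the reactant end of the path, on geometries from B3LYP-D3(BJ)/def2-SVP. Between B3LYP-D3(BJ)/def2-SVP and ωB97M-V/def2-TZVP this step's barrier moves by -4.6 kcal/mol: from 63.0 kcal/mol to 58.4 kcal/mol. Over 297 steps of the class, computed alike, that change has a median of -1.9 kcal/mol; its middle eight tenths run from -5.2 kcal/mol to +5.7 kcal/mol: this step lies inside that span. A median move of -1.9 kcal/mol is less than the scatter around it: the allowance counts for more than the median; for a next step computed alike expect the barrier at ωB97M-V/def2-TZVP within 7.6 kcal/mol of its barrier at B3LYP-D3(BJ)/def2-SVP plus the class's median: the sum lay that near in eight of ten or more of the steps counted. 4.6 kcal/mol is this step's miss with nothing added, 2.7 kcal/mol its miss with the median added (63.0 kcal/mol gives 61.1 kcal/mol, against 58.4 kcal/mol at ωB97M-V/def2-TZVP); the second is within the allowance. This step belongs to the 297 steps counted.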